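`CC[C:5](C)=[N+:3]=[N-:7].C[C:8]#[CH:4]>>CC[C@@:5]1(C)[N:3]=[N:7][C:8](C)=[CH:4]1`

`CC[C:5](C)=[N+:3]=[N-:7].CS[C:8]#[CH:4]>>CC[C@:5]1(C)[N:3]=[N:7][C:8](SC)=[CH:4]1`

The two reactions drawn here belong to one class: read from left to right, each is a 1,3-dipolar cycloaddition of a diazo compound to an alkyne.

The diazo compound is the same molecule in the methyl member and in the methylthio member: `CC[C:5](C)=[N+:3]=[N-:7]`. Its carbon C5 carries a methyl group and an ethyl group and is bonded to N3, which is in turn bonded to the terminal nitrogen N7. Each alkyne has a terminal carbon, C4, which bears one hydrogen atom, and an inner carbon, C8, joined to C4 by the triple bond. In both reactions two bonds form, C5-C4 and N7-C8, and none of the drawn bonds breaks. C5-N3 drops to a single bond, and C4-C8, drawn triple in the alkyne, is drawn double in the product. The one group that is changed stands on C8: a methyl group in the methyl member, `[CH:4]#[C:8]C`, and a methylthio group, attached through its sulfur atom, in the methylthio member, `[CH:4]#[C:8]SC`. It therefore sits directly on a reacting atom, one that gains the new bond N7-C8. Each product is a five-membered ring of C5, N3, N7, C8 and C4, with a double bond between N3 and N7 and another between C8 and C4; C5 keeps its methyl and ethyl groups. The products are `CC[C@]1(C)C=C(C)N=N1` and `CC[C@@]1(C)C=C(SC)N=N1`.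

One set of geometries, from B3LYP-D3(BJ)/def2-SVP, serves both levels; both members' barriers are counted from the separated molecules; a gap is called only where it is larger than 1.0 kcal/mol; all barriers here are electronic energies in the gas phase.

For the methyl member the barrier at M06-2X/def2-TZVP is 15.1 kcal/mol, for the methylthio member it is 10.4 kcal/mol: the two lie 4.7 kcal/mol apart, and the methylthio member has the lower barrier.

At ωB97M-V/def2-TZVP, the methyl member has a barrier of 13.4 kcal/mol and the methylthio member one of 8.9 kcal/mol, a gap of 4.5 kcal/mol with the methylthio member as the lower.

The change from M06-2X/def2-TZVP to ωB97M-V/def2-TZVP moves the methyl member's barrier by -1.7 kcal/mol and the methylthio member's by -1.5 kcal/mol; the gap, the methylthio member's barrier less the methyl member's, goes from -4.7 kcal/mol to -4.5 kcal/mol: a move of 0.2 kcal/mol.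

Among 565 counted pairs that 490 reactions of the class form, a barrier's move has a median size of 1.7 kcal/mol, a gap's move one of 0.2 kcal/mol, and eight of ten gaps move by no more than 0.5 kcal/mol; the order that is called at M06-2X/def2-TZVP, in 436 pairs, stands at ωB97M-V/def2-TZVP in 415, is turned round in none and is too close to call in 21; this pair is one of those counted.

As for a further pair of this class, the gap at ωB97M-V/def2-TZVP is estimated as the gap at M06-2X/def2-TZVP, plus or minus 0.5 kcal/mol in eight cases of ten; a barrier by itself moves by 1.7 kcal/mol in the median, at least twice as far as a gap (0.2 kcal/mol); these numbers are on the change of level alone, not on how true either level is.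

Worked on this pair: a move of 0.2 kcal/mol, within the allowance of 0.5 kcal/mol; and the order stands: the lower barrier is the methylthio member's at M06-2X/def2-TZVP and at ωB97M-V/def2-TZVP.

How often such an estimate holds was counted on some computed cases of the class; for further cases it may hold less often.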